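On seeing `C[C:5]([CH:4]=[CH2:2])=[CH2:9].FC[CH:7]=[O:8]>>C[C:5]1=[CH:4][CH2:2][C@H:7](CF)[O:8][CH2:9]1`, the forecaster reasoned that the carbonyl carbon C7 would be the electrophilic site of the pair. As drawn, from left to right, this step is a hetero-Diels-Alder reaction of a diene with a heterodienophile. Partner A is `[CH2:2]=[CH:4][C:5](=[CH2:9])C`, which bears C2, C4, C5 and C9, and partner B is `[O:8]=[CH:7]CF`, which bears C7 and O8.

The drawing shows the following. C5 carries the methyl group, C2 and C9 are the two methylene ends of the diene, and C7 carries the fluoromethyl group beside its oxygen O8. C2-C7 forms and C9-O8 forms, so a six-membered ring closes. C4-C5 rises to a double bond. C2-C4 drops to a single bond, C5-C9 drops to a single bond and C7-O8 drops to a single bond. In the drawn product, C5 and C4 share the ring's double bond, C2 stands between C4 and C7, and C9 stands between C5 and O8.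

The forecaster argued that the fluoromethyl group would make C7 more electrophilic through its inductive pull. It reasoned, probably mistakenly, that the methyl group on C5 would push electron density through the conjugated system toward C2, so that C2 should be the more nucleophilic end; in the usual picture, that methyl group makes C9 the more nucleophilic end. The forecaster expected C2-C7 to be well advanced at the saddle point. It expected C9-O8 to lag well behind, because oxygen should be the less nucleophilic atom and because that bond should wait for charge to build up at C9. The barrier was expected to be raised by an aldehyde carbonyl lacking strong activation and by the absence of a catalyst. The fluoromethyl group should lower it somewhat, and dispersion should help bring the two molecules together. The forecaster pictured C2-C7 well formed, C9-O8 long and the ring still far from product geometry. It concluded that the saddle point would lie midway and be central.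

In what follows, unless the sentence names something else, read every energy as electronic energy with zero-point energy at B3LYP-D3(BJ)/def2-SVP in the gas phase and every barrier as measured from the separated molecules. The path computed for this step runs through the exo saddle point, though the endo one is lower in energy. The separate molecules come first. The calculation locates the HOMO of partner A at -6.4 eV at B3LYP-D3(BJ)/def2-SVP and the LUMO of partner A at -0.8 eV at B3LYP-D3(BJ)/def2-SVP. Beside them stand the HOMO of partner B at -7.5 eV at B3LYP-D3(BJ)/def2-SVP and the LUMO of partner B at -1.3 eV at B3LYP-D3(BJ)/def2-SVP. The gap from the HOMO of partner B to the LUMO of partner A at B3LYP-D3(BJ)/def2-SVP, 6.7 eV, is larger than the gap from the HOMO of partner A to the LUMO of partner B at B3LYP-D3(BJ)/def2-SVP, 5.1 eV.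

What does the route between the two ends look like? The path runs in one stage. The optimised saddle point has a C2-C7 distance of 2.06 Å at the transition state. The forecast of 2.05 Å for C2-C7 proved 0.01 Å too short, which counts as a hit. At the oxygen end of the forming ring, the same structure has a C9-O8 distance of 2.08 Å. The forecast of 2.40 Å for C9-O8 proved 0.32 Å too long. The closed ring has a C2-C7 distance of 1.53 Å at the product end of the path and a C9-O8 distance of 1.41 Å.

How far have the bonds come at the saddle point? By bond order is meant the Wiberg bond order in the IAO basis, by charge the IAO charge. The bond order of C2-C7 at the transition state, 0.45, is larger than that of C9-O8, 0.33. Within the diene skeleton, the computed structure has a bond order of 1.44 for C2-C4 at the transition state, a bond order of 1.38 for C4-C5 and a bond order of 1.47 for C5-C9. The carbonyl group shows a bond order of 1.45 for C7-O8. C2-C7 has made 45% of its change in bond order, and C9-O8 has made 34% of its change in bond order. The two forming bonds have made 40% of their change in bond order on average, with a synchronicity of 0.86 at the transition state. The blind forecast that the transition state would be central does not hold: the saddle point is early.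

How much charge passes between the two molecules? Partner A has given up 0.23 e of charge at the transition state, and partner B has taken up 0.23 e of charge at the transition state. Atom by atom, the carbonyl carbon carries C7 with a charge of 0.26 e at the reactant end of the path and C7 with a charge of 0.15 e at the transition state. For the oxygen, the calculation assigns O8 with a charge of -0.38 e at the reactant end of the path and O8 with a charge of -0.45 e at the transition state. The methylene end facing oxygen has C9 with a charge of -0.31 e at the reactant end of the path and C9 with a charge of -0.14 e at the transition state. The methylene end facing the carbonyl carbon has C2 with a charge of -0.29 e at the reactant end of the path and C2 with a charge of -0.28 e at the transition state.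

The energies remain. The step as a whole comes with a reaction energy of -25.3 kcal/mol at B3LYP-D3(BJ)/def2-SVP in the gas phase, in electronic energy with zero-point energy, between the separate, relaxed molecules of the two sides. Going from the gas phase to the SMD (solvation model based on density) continuum model of acetonitrile at B3LYP-D3(BJ)/def2-SVP, in electronic energy, moves the barrier, counted from the separated molecules, by 0.6 kcal/mol: the two values count as about the same. Going from the gas phase to the SMD (solvation model based on density) continuum model of toluene at B3LYP-D3(BJ)/def2-SVP, in electronic energy, moves the barrier, counted from the separated molecules, by 0.3 kcal/mol: the two values count as about the same.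

How high is the climb? Three further functionals speak to that question. One of them yields a barrier of 28.8 kcal/mol at ωB97X-D/def2-TZVP//B3LYP-D3(BJ)/def2-SVP in the gas phase, in electronic energy with zero-point energy, above the separated molecules. Another yields a barrier of 26.1 kcal/mol at M06-2X/6-311+G(d,p)//B3LYP-D3(BJ)/def2-SVP in the gas phase, in electronic energy with zero-point energy, above the separated molecules. The third yields a barrier of 22.4 kcal/mol at PBE0-D3(BJ)/def2-TZVP//B3LYP-D3(BJ)/def2-SVP in the gas phase, in electronic energy with zero-point energy, above the separated molecules. The functional of the geometries yields a barrier of 21.1 kcal/mol at B3LYP-D3(BJ)/def2-SVP in the gas phase, in electronic energy with zero-point energy, above the separated molecules. The blind forecast of 23.0 kcal/mol for the barrier in electronic energy with zero-point energy above the separated molecules at B3LYP-D3(BJ)/def2-SVP in the gas phase proved 1.9 kcal/mol too high, which counts as a hit.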